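A: In `C[C:3]1=[CH:8][CH2:11][CH:2]=[C:1](c2cccc(C#N)c2)[CH2:6]1>>C[c:3]1[cH:8][cH:11][cH:2][c:1](-c2cccc(C#N)c2)[cH:6]1.[H][H]` one bond has to form, H11-H6, and two have to break, H11-C11 and C6-H6.

B: Where do those two hydrogens stand in the reactant?

A: H11 is on C11 and H6 is on C6. Both carbons are methylene groups of the ring, and each keeps its other hydrogen.

B: How are C11 and C6 related to each other?

A: The ring of `C[C:3]1=[CH:8][CH2:11][CH:2]=[C:1](c2cccc(C#N)c2)[CH2:6]1` has six members. C11 is bonded to C8 and C2, and C6 is bonded to C3 and C1, so the two methylene carbons stand opposite each other across the ring.

B: What lies between them?

A: Two double bonds, C8-C3 on one side and C1-C2 on the other. C3 carries the methyl group, and C1 carries the second benzene ring, which has its cyano group in the meta position. C6 therefore stands between the two substituted carbons, while C11 stands between C8 and C2, each of which bears one hydrogen.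

B: Does either hydrogen end up on another carbon?

A: No new bond to carbon forms in this step. H11 and H6 leave the ring as `[H][H]`, and what remains is `Cc1cccc(-c2cccc(C#N)c2)c1`, in which the six-membered ring is a benzene ring.

B: What has to happen to the ring bonds on the way there?

A: C11-C8, C11-C2, C3-C6 and C6-C1 gain double-bond character. C8-C3 and C1-C2, drawn double in the reactant, end as bonds of the benzene ring. So every bond of the ring changes, and the methyl group and the second ring stay attached throughout.

B: How high is the barrier to all of this?

A: Energies are electronic, at B3LYP-D3(BJ)/def2-SVP; the barrier is counted from the minimum at the reactant end of the path; each number in a solvent rests on single points at the gas-phase geometries and is set against the gas phase; 0.5 kcal/mol or less counts as about the same. For this step the calculation gives a barrier of 46.5 kcal/mol in the gas phase.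

B: In the conductor-like model acetonitrile lowers the barrier by 0.2 kcal/mol and toluene lowers it by 0.1 kcal/mol: both count as about the same as in the gas phase.

A: In SMD acetonitrile raises the barrier by 0.1 kcal/mol and toluene raises it by 0.2 kcal/mol: both count as about the same as in the gas phase.

B: Which of the two continuum models is used, the conductor-like one or SMD, moves the barrier by no more than 0.5 kcal/mol for either solvent.

A: Charges are IAO charges. The named atoms are the ring carbons C1, C2, C3, C6, C8 and C11 and the hydrogens H11 and H6; at them H11-H6 forms, H11-C11 and C6-H6 break, and all six bonds of the ring change order.

B: The named atoms bear 0.36 e less charge, whatever its sign, at the transition state than at the reactant end of the path. Take 100 steps computed alike whose named atoms bear over 0.10 e less charge, signs aside, at the transition state: acetonitrile in the conductor-like model lowers the barrier in 31 of them, leaves it about the same in 35 and raises it in 34; this step is among the 35 with about the same barrier; in SMD acetonitrile leaves this step's barrier about the same.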